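Reading `CC[N+:7](=[CH2:9])[O-:5].[CH:8]#[CH:2]>>CC[N:7]1[CH2:9][CH:8]=[CH:2][O:5]1` from left to right, two bonds have to be made, C9-C8 and O5-C2. Nothing in the drawing is broken outright. C9-N7 drops to a single bond, and C8-C2 is drawn triple on the left and double on the right.

As drawn, from left to right, this step is a 1,3-dipolar cycloaddition of a nitrone to an alkyne.

The left-hand molecule has an ethyl group on N7, with a formal positive charge on N7 and a formal negative charge on O5. The right-hand molecule is the plain alkyne, with one hydrogen each on C8 and C2. The product is a ring of five atoms, N7, C9, C8, C2 and O5, with the ethyl group still on N7.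

At the saddle point the reacting atoms form a ring of five atoms. That saddle point and the minima on both sides were optimised at B3LYP-D3(BJ)/def2-SVP in gas phase, and every other level here is a single point on those geometries. How high is the barrier at the level of the geometries? What does each other level give for it? And how far does each of them stand from the starting figure?

Energies are given in electronic energy at B3LYP-D3(BJ)/def2-SVP in the gas phase and a barrier is counted from the separated molecules, unless something else is named.

The starting figure is a barrier that comes to 8.6 kcal/mol in electronic energy above the separated molecules at B3LYP-D3(BJ)/def2-SVP in the gas phase. Changing only the basis set brings a barrier that comes to 12.7 kcal/mol in electronic energy above the separated molecules at B3LYP-D3(BJ)/def2-TZVP//B3LYP-D3(BJ)/def2-SVP in the gas phase. A different functional on that basis set brings a barrier that comes to 10.4 kcal/mol in electronic energy above the separated molecules at PBE0-D3(BJ)/def2-TZVP//B3LYP-D3(BJ)/def2-SVP in the gas phase. Next on that basis set comes a barrier that comes to 14.9 kcal/mol in electronic energy above the separated molecules at ωB97X-D/def2-TZVP//B3LYP-D3(BJ)/def2-SVP in the gas phase. The remaining level on it gives a barrier that comes to 13.5 kcal/mol in electronic energy above the separated molecules at ωB97M-V/def2-TZVP//B3LYP-D3(BJ)/def2-SVP in the gas phase. The one level with a basis set of its own gives a barrier that comes to 12.9 kcal/mol in electronic energy above the separated molecules at M06-2X/6-311+G(d,p)//B3LYP-D3(BJ)/def2-SVP in the gas phase.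

Now the energy of the whole step, from the two starting molecules to the ring. The calculation starts with a -51.2 kcal/mol reaction energy in electronic energy between the separate, relaxed molecules of the two sides at B3LYP-D3(BJ)/def2-SVP in the gas phase. Changing only the basis set brings a -44.3 kcal/mol reaction energy in electronic energy between the separate, relaxed molecules of the two sides at B3LYP-D3(BJ)/def2-TZVP//B3LYP-D3(BJ)/def2-SVP in the gas phase. The next level in the series has a -53.8 kcal/mol reaction energy in electronic energy between the separate, relaxed molecules of the two sides at PBE0-D3(BJ)/def2-TZVP//B3LYP-D3(BJ)/def2-SVP in the gas phase. After it stands a -49.7 kcal/mol reaction energy in electronic energy between the separate, relaxed molecules of the two sides at ωB97X-D/def2-TZVP//B3LYP-D3(BJ)/def2-SVP in the gas phase. Then comes a -51.1 kcal/mol reaction energy in electronic energy between the separate, relaxed molecules of the two sides at ωB97M-V/def2-TZVP//B3LYP-D3(BJ)/def2-SVP in the gas phase. The series closes with a -49.9 kcal/mol reaction energy in electronic energy between the separate, relaxed molecules of the two sides at M06-2X/6-311+G(d,p)//B3LYP-D3(BJ)/def2-SVP in the gas phase.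

What remains is the distance of each barrier from the starting figure, level by level, in the order used above.

For the change of basis set alone, in electronic energy in the gas phase, the change from B3LYP-D3(BJ)/def2-SVP to B3LYP-D3(BJ)/def2-TZVP//B3LYP-D3(BJ)/def2-SVP raises the barrier, counted from the separated molecules, by 4.1 kcal/mol. For the next level, in electronic energy in the gas phase, the change from B3LYP-D3(BJ)/def2-SVP to PBE0-D3(BJ)/def2-TZVP//B3LYP-D3(BJ)/def2-SVP raises the barrier, counted from the separated molecules, by 1.8 kcal/mol. Going on down the series, in electronic energy in the gas phase, the change from B3LYP-D3(BJ)/def2-SVP to ωB97X-D/def2-TZVP//B3LYP-D3(BJ)/def2-SVP raises the barrier, counted from the separated molecules, by 6.3 kcal/mol. Then, in electronic energy in the gas phase, the change from B3LYP-D3(BJ)/def2-SVP to ωB97M-V/def2-TZVP//B3LYP-D3(BJ)/def2-SVP raises the barrier, counted from the separated molecules, by 4.9 kcal/mol. And for the level with its own basis set, in electronic energy in the gas phase, the change from B3LYP-D3(BJ)/def2-SVP to M06-2X/6-311+G(d,p)//B3LYP-D3(BJ)/def2-SVP raises the barrier, counted from the separated molecules, by 4.3 kcal/mol.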